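`Clc1cccc([C:8]2=[CH:4][CH:3]=[CH:5][C@H:6]2[SiH3:9])c1>>Clc1cccc([C:8]2([SiH3:9])[CH:6]=[CH:5][CH:3]=[CH:4]2)c1`

`CO[C:8]1=[CH:4][CH:3]=[CH:5][C@@H:6]1[SiH3:9]>>CO[C:8]1([SiH3:9])[CH:4]=[CH:3][CH:5]=[CH:6]1`

The two reactions drawn here belong to one class: read from left to right, each is a [1,5]-sigmatropic shift of a silyl group around a cyclopentadiene ring.

Both the 3-chlorophenyl member and the methoxy member keep a five-membered carbon ring from reactant to product, and in each a silyl group changes its place on that ring. Each reactant carries the silyl group on C6, the one saturated ring carbon, which also bears a hydrogen and is joined to C5 and C8. The ring double bonds lie at C8-C4 and C3-C5. In both reactions Si9-C6 breaks and Si9-C8 forms, so the silyl group passes to the neighbouring ring carbon. In the same step C6-C5 rises to a double bond, C4-C3 rises to a double bond, C8-C4 drops to a single bond and C3-C5 drops to a single bond. The one group that differs stands on C8: in the 3-chlorophenyl member it is a benzene ring bound through carbon, with chlorine at the meta position, and in the methoxy member it is an oxygen carrying a methyl group. Either group sits directly on a reacting atom, the atom that receives the silyl group, and next to C6. Each product is again a cyclopentadiene, its saturated ring carbon now C8, which holds both the silyl group and the varied group, while C6 keeps its hydrogen alone.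

The numbers compared are electronic energies at B3LYP-D3(BJ)/def2-SVP; the zero of both barriers is the reactant at its lowest located minimum; gaps of 1.0 kcal/mol or less are left uncalled; both media use one set of geometries, optimised in the gas phase.

In the gas phase one finds a barrier of 17.2 kcal/mol for the 3-chlorophenyl member and of 20.9 kcal/mol for the methoxy member: the 3-chlorophenyl member has the lower barrier, by 3.7 kcal/mol.

In a conductor-like polarizable continuum model of toluene the barrier is 17.2 kcal/mol for the 3-chlorophenyl member and 20.9 kcal/mol for the methoxy member, a gap of 3.7 kcal/mol with the 3-chlorophenyl member as the lower.

With the change of medium the 3-chlorophenyl member's barrier moves by 0.0 kcal/mol and the methoxy member's by 0.0 kcal/mol; the gap, the methoxy member's barrier less the 3-chlorophenyl member's, stays at +3.7 kcal/mol: unchanged to the tenth.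

Among 117 counted pairs that 92 reactions of the class form, a single barrier moves by a median of 0.0 kcal/mol, the gap of a pair by a median of 0.1 kcal/mol, signs left aside; eight of ten gaps stay within 0.2 kcal/mol; taken over the 89 pairs whose gap is called in the gas phase: the same order in the conductor-like model of toluene in 86, the other order in none, too close to call in 3; this pair is among those counted.

Turning to a further pair of the class, the gap in the gas phase stands for the gap in the conductor-like model of toluene, give or take 0.2 kcal/mol in eight cases of ten; the barriers themselves move no further in this class: 0.0 kcal/mol in the median against 0.1 kcal/mol; what is counted is what the change of medium does to a pair's gap, not the error of the continuum model.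

Here the gap moves by 0.0 kcal/mol, which is within the allowance of 0.2 kcal/mol; the pair's order holds: the 3-chlorophenyl member has the lower barrier in the gas phase and in the conductor-like model of toluene.

How often such an estimate holds was counted on some computed cases of the class; for further cases it may hold less often.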